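`C/[C:6](N)=[N:1]/C[C:3](O)=[O:8]`

Before any number is trusted, it has to be clear which atoms are in play. The bonds change within a ring of four atoms: N1, C3, O8 and C6. In the reactant `C/[C:6](N)=[N:1]/C[C:3](O)=[O:8]` two sides of that ring are already there as double bonds. C6 is doubly bonded to N1, and C3 is doubly bonded to O8 in the carboxylic acid group. A methylene group links N1 to C3. C6 carries a methyl group and an amino group, and C3 carries a hydroxyl group.

The product `C[C:6]1(N)[O:8][C:3]2(O)C[N:1]21` has the other two sides as well. C3-N1 forms, and this closes a ring of three atoms made of N1, the methylene carbon and C3. C6-O8 forms, and this closes the ring of four atoms. C6-N1 drops to a single bond, and so does C3-O8. The two rings share the C3-N1 bond.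

What has to be known, then? How high is the energy along the way, and how high at the top? Where does the transition state lie in the stretch in which the bonds change? How far have the two new bonds come there? Is there a resting place on the way?

Two conventions come ahead of the numbers. On the energies, the level is B3LYP-D3(BJ)/def2-SVP in the gas phase and the energies are given in electronic energy, unless something else is named; a barrier is counted from the minimum at the reactant end of the path. On the bonds, the charges are IAO charges and the bond orders are of Wiberg's kind, in the IAO basis.

Now to the path itself, beginning near the reactant end. What to look at there is the distance across each open side of the ring, N1 to C3 and O8 to C6, and what these positions cost. The calculation gives that at 25% of the stretch of the path in which the bonds change the electronic energy at B3LYP-D3(BJ)/def2-SVP in the gas phase is 45.8 kcal/mol above the minimum at the reactant end of the path, with C3-N1 at 1.90 Å (bond order 0.20), C6-O8 at 2.26 Å (0.05).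

Next comes the question of the top. Where is it? According to the calculation, the transition state comes at 67% of the stretch of the path in which the bonds change. The same two distances and their bond orders are the things to inspect at that place: at 67% of the stretch of the path in which the bonds change the electronic energy at B3LYP-D3(BJ)/def2-SVP in the gas phase is 66.8 kcal/mol above the minimum at the reactant end of the path, with C3-N1 at 1.61 Å (bond order 0.66), C6-O8 at 1.90 Å (0.39).

Which of the two new bonds has come further at this point? By the calculated bond orders, at the transition state, C6-O8 is less advanced than C3-N1. And how is the position of the top to be called? The calculation finds that judged by how far the bond changes have come, the transition state is late.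

Does the molecule rest anywhere between the two ends? As the calculation has it, the path runs in one stage.

That leaves the height of the top as a single figure. The path's own level gives a barrier of 66.8 kcal/mol in electronic energy above the minimum at the reactant end of the path at B3LYP-D3(BJ)/def2-SVP in the gas phase. A sceptic asks for a second opinion on the same geometries, and that calculation gives a barrier of 63.0 kcal/mol in electronic energy above the minimum at the reactant end of the path at ωB97M-V/def2-TZVP//B3LYP-D3(BJ)/def2-SVP in the gas phase.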